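Start with what sits where. In the dipole `C=C[C:8]#[N+:5][O-:4]` the carbon end C8 carries a vinyl group, then come N5 with a formal positive charge and O4 with a formal negative one. In the alkene `[CH2:1]=[C:6](C)CC` C1 is a bare methylene end, while C6 carries a methyl and an ethyl group. The C8-C1 bond forms and the O4-C6 bond forms, which gives `C=C[C:8]1=[N:5][O:4][C@:6](C)(CC)[CH2:1]1`, an isoxazoline with a five-membered ring. C1-C6 drops to a single bond, and C8-N5 drops from a triple to a double bond. C6 ends up with four different neighbours, next to the ring oxygen.

What would one say about the energies without any calculation? The forecaster reasoned that the two alkyl groups make the alkene somewhat electron-rich, and it thought the orbital match with the dipole acceptable and nothing beyond that. The vinyl group on C8 was expected to stabilise the free dipole slightly, which should add a touch to the barrier. The forecaster argued that the approach of O4 to the doubly substituted C6 should cost something extra as well. For the reaction energy, the forecaster reasoned that two pi bonds are traded for two sigma bonds, so a strong release of energy was expected. It thought that the loss of conjugation in the dipole would count for only a small part against that gain.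

Convention for these notes: unless something else is named, an energy here is an electronic energy at ωB97M-V/def2-TZVP on geometries from B3LYP-D3(BJ)/def2-SVP in the gas phase, and a barrier is counted from the separated molecules. For the saddle point, with its ring of five reacting atoms, the calculation finds a 12.4 kcal/mol barrier in electronic energy above the separated molecules at ωB97M-V/def2-TZVP//B3LYP-D3(BJ)/def2-SVP in the gas phase. On that number, the blind forecast of 14.0 kcal/mol for the barrier in electronic energy above the separated molecules at ωB97M-V/def2-TZVP//B3LYP-D3(BJ)/def2-SVP in the gas phase lies 1.6 kcal/mol over the calculated value and counts as a hit. The blind forecast of -45.0 kcal/mol for the reaction energy in electronic energy between the separate, relaxed molecules of the two sides at ωB97M-V/def2-TZVP//B3LYP-D3(BJ)/def2-SVP in the gas phase lies 8.5 kcal/mol over the calculated value.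

Now the same saddle point in other kinds of energy. As to zero-point energy, going from electronic energy to electronic energy with zero-point energy at B3LYP-D3(BJ)/def2-SVP in the gas phase moves the barrier, counted from the separated molecules, by 0.7 kcal/mol, which counts as about the same. For the thermal step, going from electronic energy to enthalpy at B3LYP-D3(BJ)/def2-SVP in the gas phase moves the barrier, counted from the separated molecules, by 0.4 kcal/mol, which counts as about the same. The free energy of activation is the difference in Gibbs energy between the transition state and the reactants, so it holds the enthalpy term and the entropy term at the chosen temperature and standard state. Here going from electronic energy to free energy (harmonic, 1 atm) at B3LYP-D3(BJ)/def2-SVP in the gas phase raises the barrier, counted from the separated molecules, by 12.9 kcal/mol, and the result is a 25.2 kcal/mol barrier in free energy (harmonic, 1 atm) above the separated molecules at ωB97M-V/def2-TZVP//B3LYP-D3(BJ)/def2-SVP in the gas phase. With the other treatment of the soft vibrations the computed value is a 25.8 kcal/mol barrier in free energy (low modes after Grimme, 1 atm) above the separated molecules at ωB97M-V/def2-TZVP//B3LYP-D3(BJ)/def2-SVP in the gas phase. The standard state is the remaining choice, and the harmonic number then reads as a 23.3 kcal/mol barrier in free energy (harmonic, 1 M) above the separated molecules at ωB97M-V/def2-TZVP//B3LYP-D3(BJ)/def2-SVP in the gas phase.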